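Reading the drawing first: in `C/[N:4]=[N+:5](\C)[N-:9]C(=O)C(F)(F)F` N4 carries a methyl group and a double bond to N5, N5 carries a second methyl group and the formal plus charge, and N9 carries the formal minus charge and the trifluoroacetyl group. In `CCO[C:3]#[CH:8]` C3 carries the ethoxy group and C8 carries a hydrogen. The drawn product is `CCO[C:3]1=[CH:8][N:9](C(=O)C(F)(F)F)[N:5](C)[N:4]1C`. Two bonds form: N4-C3 and N9-C8. N4-N5 drops to a single bond. C3-C8 drops to a double bond. The product holds a five-membered ring.

As drawn, from left to right, this step is a 1,3-dipolar cycloaddition of an azimine to an alkyne.

Open questions for these notes. What number do I write down as the barrier of this one saddle point? How far does it move from one kind of energy to the next? And how far does it move with the point where the count starts?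

Convention for everything below: the level is ωB97M-V/def2-TZVP//B3LYP-D3(BJ)/def2-SVP in the gas phase and the energies are given in electronic energy, unless something else is named; a barrier is counted from the separated molecules. The calculation starts the ladder with a barrier in electronic energy above the separated molecules at ωB97M-V/def2-TZVP//B3LYP-D3(BJ)/def2-SVP in the gas phase that comes to 10.9 kcal/mol. The next rung is a barrier in electronic energy with zero-point energy above the separated molecules at ωB97M-V/def2-TZVP//B3LYP-D3(BJ)/def2-SVP in the gas phase that comes to 12.0 kcal/mol.

The enthalpy of activation is the enthalpy of the saddle point minus that of the starting molecules, so it carries the zero-point term, the thermal terms and the pressure-volume term on top of the electronic energy.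

On this rung the computed value is a barrier in enthalpy above the separated molecules at ωB97M-V/def2-TZVP//B3LYP-D3(BJ)/def2-SVP in the gas phase that comes to 11.4 kcal/mol. Going from electronic energy to enthalpy at B3LYP-D3(BJ)/def2-SVP in the gas phase moves the barrier, counted from the separated molecules, by 0.5 kcal/mol, which counts as about the same.

Free energy is the next rung, and it starts with a barrier in free energy (harmonic, 1 atm) above the separated molecules at ωB97M-V/def2-TZVP//B3LYP-D3(BJ)/def2-SVP in the gas phase that comes to 25.8 kcal/mol. Going from electronic energy to free energy (harmonic, 1 atm) at B3LYP-D3(BJ)/def2-SVP in the gas phase raises the barrier, counted from the separated molecules, by 14.9 kcal/mol. Changing the treatment of the low modes gives a barrier in free energy (low modes after Grimme, 1 atm) above the separated molecules at ωB97M-V/def2-TZVP//B3LYP-D3(BJ)/def2-SVP in the gas phase that comes to 26.2 kcal/mol. Moving the harmonic number to the other standard state gives a barrier in free energy (harmonic, 1 M) above the separated molecules at ωB97M-V/def2-TZVP//B3LYP-D3(BJ)/def2-SVP in the gas phase that comes to 23.9 kcal/mol. The same move with the low-mode treatment gives a barrier in free energy (low modes after Grimme, 1 M) above the separated molecules at ωB97M-V/def2-TZVP//B3LYP-D3(BJ)/def2-SVP in the gas phase that comes to 24.3 kcal/mol.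

Now the starting point. The calculation also has a barrier in electronic energy above the complex of the two partners at ωB97M-V/def2-TZVP//B3LYP-D3(BJ)/def2-SVP in the gas phase that comes to 19.3 kcal/mol. The free-energy entry from this zero is a barrier in free energy (harmonic, 1 M) above the complex of the two partners at ωB97M-V/def2-TZVP//B3LYP-D3(BJ)/def2-SVP in the gas phase that comes to 22.1 kcal/mol. Note for later, on the two zeros: counted from the complex of the two partners the barrier in electronic energy at B3LYP-D3(BJ)/def2-SVP in the gas phase is 11.7 kcal/mol higher than counted from the separated molecules. One caution: in a basis of this size each partner borrows the other's basis functions once the two are close, which lowers the complex and the transition state by a few kcal/mol against the separated molecules (basis-set superposition).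

Last, where the step leads. The step has a -58.7 kcal/mol reaction energy in electronic energy between the minima at the two ends of the path at B3LYP-D3(BJ)/def2-SVP in the gas phase. The same step has a -59.9 kcal/mol reaction energy in electronic energy between the minima at the two ends of the path at ωB97M-V/def2-TZVP//B3LYP-D3(BJ)/def2-SVP in the gas phase.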